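Notes to self on this step, written so I can rebuild it later from the drawings alone. Reactant end of the path, the structures as they stand: `C[CH:4]=[N+:5]=[N-:3].[CH2:9]=[S:1]>>C[C@@H:4]1[N:5]=[N:3][CH2:9][S:1]1`. The step drawn here, read from left to right, is a 1,3-dipolar cycloaddition of a diazo compound to a thiocarbonyl group.

Take the left molecule, `C[CH:4]=[N+:5]=[N-:3]`. Three heavy atoms sit in a row, C4, N5 and N3, with a double bond between each neighbouring pair. The formal plus charge is on N5 and the formal minus charge is on N3. C4 carries a methyl group and one hydrogen. The right molecule, `[CH2:9]=[S:1]`, has C9 with two hydrogens, double-bonded to S1, and no formal charge on either atom.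

Now the other side, `C[C@@H:4]1[N:5]=[N:3][CH2:9][S:1]1`. Go round the ring: C4, N5, N3, C9, S1, and back to C4. That makes a ring of five atoms, and the methyl group stays on C4. The formal charges are gone. Comparing the two sides atom by atom, two bonds form, C4-S1 and N3-C9. C4-N5 drops to a single bond. S1-C9 drops to a single bond. That gives the two pairs of atoms to watch along the path: C4 with S1, and N3 with C9.

As for terms, the bond orders are of Wiberg's kind, in the IAO basis. For the energies, barriers are counted from the complex of the two partners; unless something else is named they are given in electronic energy, in the gas phase, at B3LYP-D3(BJ)/def2-SVP.

Start with the gap between C4 and S1, and the gap between N3 and C9. 3% into the stretch of the path in which the bonds change, the electronic energy at B3LYP-D3(BJ)/def2-SVP in the gas phase stands at 0.6 kcal/mol above the complex of the two partners; C4-S1 is 2.74 Å long (bond order 0.14), N3-C9 is 2.57 Å long (0.14).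

Where does the transition state lie? The transition state comes at 29% of the stretch of the path in which the bonds change.

Which of the two new bonds has come further at that point, C4-S1 or N3-C9? At the transition state, C4-S1 and N3-C9 are about equally far along.

And counting all the changing bonds, where does the transition state stand? Judged by how far the bond changes have come at the transition state, 23% on average (under 40% early, over 60% late), the transition state is early; the per cent of the stretch says where it lies on the way, which is another measure.

How high is it? The calculation gives a barrier in electronic energy above the complex of the two partners at B3LYP-D3(BJ)/def2-SVP in the gas phase that comes to 1.9 kcal/mol. Beside it stands a barrier in electronic energy above the complex of the two partners at ωB97M-V/def2-TZVP//B3LYP-D3(BJ)/def2-SVP in the gas phase that comes to 2.2 kcal/mol.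

Same two pairs again, C4 with S1 and N3 with C9. 50% into the stretch of the path in which the bonds change, the electronic energy at B3LYP-D3(BJ)/def2-SVP in the gas phase stands at 0.9 kcal/mol below the complex of the two partners; C4-S1 is 2.35 Å long (bond order 0.51), N3-C9 is 2.06 Å long (0.51). At 50% of that stretch the path is not yet at its end: the energy there lies 29.7 kcal/mol above the minimum at the product end of the path. The whole step has a reaction energy in electronic energy between the minima at the two ends of the path at B3LYP-D3(BJ)/def2-SVP in the gas phase that comes to -30.6 kcal/mol.

Do C4-S1 and N3-C9 change together or one after the other? Along the path C4-S1 and N3-C9 change together.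

Where on the stretch is each of the two bonds half changed? C4-S1 is half changed at 51% of the stretch of the path in which the bonds change, and N3-C9 is half changed at 54% of that stretch. For steps of this kind the more reliable ωB97M-V/def2-TZVP puts the reaction energy about 8 kcal/mol lower than B3LYP-D3(BJ)/def2-SVP does, which would make it about -39 kcal/mol for this step.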